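`CC(C)/[CH:8]=[S+:4]/[O-:7].c1cc([C:5]#[CH:6])co1>>CC(C)[C@@H:8]1[S:4][O:7][CH:6]=[C:5]1c1ccoc1`

`Clc1ccc(/[CH:8]=[S+:4]/[O-:7])cc1.c1cc([C:5]#[CH:6])co1>>Clc1ccc([C@@H:8]2[S:4][O:7][CH:6]=[C:5]2c2ccoc2)cc1`

The two reactions drawn here belong to one class: read from left to right, each is a 1,3-dipolar cycloaddition of a sulfine (a thiocarbonyl oxide) to an alkyne.

The isopropyl member and the 4-chlorophenyl member share the alkyne, the reacting atoms and the bond changes. The alkyne is a furan ring with a carbon-carbon triple bond attached: C5 is the alkyne carbon joined to the furan, and C6 is the end carbon, which carries a hydrogen. The other partner in each member is the sulfine, a three-atom unit in which C8 is double-bonded to S4 and S4 is single-bonded to O7, drawn with a plus charge on S4 and a minus charge on O7. C8 also carries one hydrogen and one substituent. Two bonds form: C8-C5 and O7-C6. C8-S4 drops to a single bond, and the triple bond C5-C6 ends as a double bond. No atom leaves. The one change between the members is the substituent on C8. In the isopropyl member it is an isopropyl group, joined through its central carbon; in the 4-chlorophenyl member it is a benzene ring joined directly to C8, with chlorine para to that attachment. The changed group sits on C8, an atom that gains a bond. Each product is a neutral five-membered ring of C8, S4, O7, C6 and C5, with the double bond between C5 and C6, the furan ring on C5, and the substituent and a hydrogen on C8.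

For either member a barrier is the height above the separated molecules; no structure is optimised anew for either level: the geometries are those of B3LYP-D3(BJ)/def2-SVP; no lower barrier is named where the two lie within 1.0 kcal/mol; all barriers here are electronic energies in the gas phase. For the isopropyl member the barrier at M06-2X/def2-TZVP is 22.8 kcal/mol, for the 4-chlorophenyl member it is 20.6 kcal/mol; the 4-chlorophenyl member's is the lower by 2.2 kcal/mol. At ωB97M-V/def2-TZVP the barrier is 22.5 kcal/mol for the isopropyl member and 20.1 kcal/mol for the 4-chlorophenyl member: the 4-chlorophenyl member has the lower barrier, by 2.4 kcal/mol. The change from M06-2X/def2-TZVP to ωB97M-V/def2-TZVP moves the isopropyl member's barrier by -0.3 kcal/mol and the 4-chlorophenyl member's by -0.5 kcal/mol; the 4-chlorophenyl member's barrier less the isopropyl member's makes a gap of -2.2 kcal/mol before the change and of -2.4 kcal/mol after, a move of 0.2 kcal/mol. With 617 pairs of 500 reactions of this class counted, the median size of a barrier's move is 0.6 kcal/mol, that of a gap's move 0.2 kcal/mol; 0.5 kcal/mol or less is the move of eight gaps in ten; where the gap is called at M06-2X/def2-TZVP, in 289 pairs, the order holds at ωB97M-V/def2-TZVP in 280, turns in none and is too close to call in 9; this pair is one of those counted. With a further pair of the class in view, the gap at ωB97M-V/def2-TZVP is usually found within 0.5 kcal/mol of the gap at M06-2X/def2-TZVP; the barriers themselves move at least twice as far: 0.6 kcal/mol in the median against 0.2 kcal/mol; the 0.5 kcal/mol comes from the spread of the gaps' moves and says nothing of the error of either level. This pair's own move of the gap, 0.2 kcal/mol, lies within the 0.5 kcal/mol that covers eight cases of ten; the order of the two holds, with the 4-chlorophenyl member the lower at M06-2X/def2-TZVP as at ωB97M-V/def2-TZVP.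

How often such an estimate holds was counted on some computed cases of the class; for further cases it may hold less often.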